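Let us put the step on the board and mark the bonds in `CO[C@@]1(C)C[C@H:6]2[N:4]=[N:8][C@@H:3]1[CH:1]=[N:9]2>>CO[C@@]1(C)C[CH:6]=[N:9][CH:1]=[CH:3]1.[N:8]#[N:4]`: C3-N8 and N4-C6 are the two that break. No new connection appears, because every pair of atoms bonded on the right is already bonded on the left. What remains is a change of bond order around the ring. C3-C1 rises to a double bond, C6-N9 rises to a double bond, and N9-C1 drops to a single bond. N8-N4, a double bond as drawn, leaves as the triple bond of dinitrogen.

Now we read the left side slowly. C3 and C6 are bridgeheads, and three bridges join them: N8 and N4; C1 and N9; and a pair of carbons, one a methylene, the other carrying the methoxy and methyl groups. That third bridge has no bond on our list. On the right it is part of a six-membered ring with C6, N9, C1 and C3.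

As drawn, from left to right, this step is a retro-Diels-Alder loss of dinitrogen from the bicyclic adduct of an azine and an alkene.

So what do we ask? How high is the saddle point between these two sides? How far does that height differ from one level to the next? And how much energy separates the bicyclic reactant from the two products?

The saddle point and the minima on both sides were optimised at B3LYP-D3(BJ)/def2-SVP, the geometry's own level. The other two levels, ωB97M-V/def2-TZVP and ωB97X-D/6-311+G(d,p), are single points on those geometries.

Energies are given in electronic energy at B3LYP-D3(BJ)/def2-SVP in the gas phase, unless something else is named, and a barrier is counted from the reactant at its lowest located minimum.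

We take the shifts ahead of the barriers themselves, one level after the other. In electronic energy in the gas phase, the change from B3LYP-D3(BJ)/def2-SVP to ωB97M-V/def2-TZVP//B3LYP-D3(BJ)/def2-SVP raises the barrier, counted from the reactant at its lowest located minimum, by 3.2 kcal/mol. The second single-point level comes next: in electronic energy in the gas phase, the change from B3LYP-D3(BJ)/def2-SVP to ωB97X-D/6-311+G(d,p)//B3LYP-D3(BJ)/def2-SVP raises the barrier, counted from the reactant at its lowest located minimum, by 3.7 kcal/mol.

Now the heights themselves, in the same order of levels, beginning from the level of the geometry. On the geometries optimised at B3LYP-D3(BJ)/def2-SVP, the saddle point's and those of the minima on both sides, the barrier in electronic energy above the reactant at its lowest located minimum in the gas phase comes to 7.4 kcal/mol at B3LYP-D3(BJ)/def2-SVP, 10.6 kcal/mol at ωB97M-V/def2-TZVP and 11.1 kcal/mol at ωB97X-D/6-311+G(d,p).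

That leaves the two ends of the arrow: the reactant `CO[C@@]1(C)C[C@@H]2N=C[C@H]1N=N2` on the left, the ring `CO[C@]1(C)C=CN=CC1` and dinitrogen `N#N` on the right. Our balance for the step begins with a reaction energy of -32.1 kcal/mol in electronic energy between the separate, relaxed molecules of the two sides at B3LYP-D3(BJ)/def2-SVP in the gas phase. Beneath it on the board we write a reaction energy of -35.4 kcal/mol in electronic energy between the separate, relaxed molecules of the two sides at ωB97M-V/def2-TZVP//B3LYP-D3(BJ)/def2-SVP in the gas phase. The final entry is a reaction energy of -34.5 kcal/mol in electronic energy between the separate, relaxed molecules of the two sides at ωB97X-D/6-311+G(d,p)//B3LYP-D3(BJ)/def2-SVP in the gas phase.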